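Here is today's case, and you begin by reading which groups sit on or next to the reacting atoms, as drawn: `C[C:4](=O)[O:6]/[C:8](C)=[C:5](/c1ccco1)[C:7](C(F)(F)F)=[O:3]>>C[C:4](=O)[O:3]/[C:7](C(F)(F)F)=[C:5](/c1ccco1)[C:8](C)=[O:6]`. The step drawn here, read from left to right, is a 1,5-shift of an acyl group between the two oxygens of an enol ester of a 1,3-dicarbonyl compound.

What does C4 carry? It is the carbonyl carbon of an acetyl group, so it holds a methyl group, a doubly bonded oxygen and a single bond to O6. O6 links C4 to C8, which makes O6 the enol oxygen of the reactant. C8 carries a methyl group and is double-bonded to C5. And C5? It is the middle atom of the three-carbon chain C8, C5, C7, and it carries a furan ring, joined through the ring carbon next to the ring oxygen. C7, at the other end of that chain, carries a trifluoromethyl group and is double-bonded to O3. You therefore have two oxygens, O6 and O3, one at each end of the chain, and in the reactant the acetyl group stands on O6.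

Which bonds change? At C4, O6-C4 breaks and O3-C4 forms. Along the chain, C8-O6 rises to a double bond, C5-C8 drops to a single bond, C7-C5 rises to a double bond, and O3-C7 drops to a single bond. What is new in the product, `C[C:4](=O)[O:3]/[C:7](=[C:5](\[C:8](C)=[O:6])c1ccco1)C(F)(F)F`? The acetyl group stands on O3, C7 is now the enol carbon, holding the trifluoromethyl group, and C8 is now a ketone carbon, holding its methyl group.

B3LYP-D3(BJ)/def2-SVP, gas phase, for energies, geometries and harmonic frequencies alike; in this class one molecule passes through the saddle point, and both barriers count from the reactant at its lowest located minimum. Added here is the change in zero-point energy, the energy that a molecule's vibrations keep even at absolute zero. The barrier goes from 12.0 kcal/mol in electronic energy to 11.5 kcal/mol with zero-point energy: by -0.5 kcal/mol. Four in five of 213 counted reactions of the class show a correction from -0.9 kcal/mol to -0.3 kcal/mol, median -0.5 kcal/mol. What to try on a further reaction of the class: take off 0.5 kcal/mol, allow a margin of 0.4 kcal/mol; at least four cases in five stayed inside that. For this reaction the median correction gives 11.5 kcal/mol, the computed barrier 11.5 kcal/mol: a gap of 0.0 kcal/mol, inside the margin.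

How often such an estimate holds was counted on some computed cases of the class; for further cases it may hold less often.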